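The alkyne `[CH:2]#[C:9]COC` carries a methoxymethyl group and the alkyne `[CH:2]#[C:9]c1ccc(OC)cc1` a 4-methoxyphenyl group, both on the carbon labelled C9, while the other alkyne carbon, C2, bears hydrogen. Each alkyne meets the same partner, `C=[NH+][CH2-]`, as drawn for the methoxymethyl member in `[CH2:3]=[NH+:5][CH2-:6].COC[C:9]#[CH:2]>>COC[C:9]1=[CH:2][CH2:3][NH:5][CH2:6]1`. Two bonds form, C3-C2 and C6-C9, and a five-membered ring closes. The group that is changed stands directly on C9, an atom that gains a bond.

What does that group do to the barrier? The forecaster reasoned that donation from the dipole into the empty orbital of the alkyne would be decisive. It expected conjugation with the aryl ring to lower that orbital. The para methoxy group should push somewhat against this, the forecaster argued. It reasoned that the methoxymethyl group would offer no conjugation and only a weak inductive tug. The forecaster concluded that the 4-methoxyphenyl member would have the lower barrier by a definite gap.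

Energies are given in electronic energy at ωB97M-V/def2-TZVP//B3LYP-D3(BJ)/def2-SVP in the gas phase and a barrier is counted from the separated molecules, unless something else is named. On the direction of the effect, the blind forecast that the 4-methoxyphenyl member would have the lower barrier does not hold: the barrier in electronic energy above the separated molecules at ωB97M-V/def2-TZVP//B3LYP-D3(BJ)/def2-SVP in the gas phase for the 4-methoxyphenyl member, 2.2 kcal/mol, is higher than that for the methoxymethyl member, -0.7 kcal/mol. The blind forecast of 2.5 kcal/mol for the gap by which the 4-methoxyphenyl member would lie below the other, both barriers taken in electronic energy above the separated molecules at ωB97M-V/def2-TZVP//B3LYP-D3(BJ)/def2-SVP in the gas phase, came out 5.4 kcal/mol too large. In the calculation, the barrier in electronic energy above the separated molecules at ωB97M-V/def2-TZVP//B3LYP-D3(BJ)/def2-SVP in the gas phase of the methoxymethyl member lies 2.9 kcal/mol below that of the 4-methoxyphenyl member.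

Now the two transition states, and how far each forming bond has come in them. By bond order is meant the Wiberg bond order in the IAO basis, at B3LYP-D3(BJ)/def2-SVP. The transition state is early in both members. The two members are about the same in the mean share of their change in bond order that the two forming bonds have made, the share of its change in bond order that C3-C2 has made and the share of its change in bond order that C6-C9 has made, all at the transition state.

How evenly do C3-C2 and C6-C9 change within each member? At the transition state of the methoxymethyl member, C3-C2 and C6-C9 are about equally far along. Across the pair, the synchronicity at the transition state of the 4-methoxyphenyl member, 0.84, is smaller than that at the transition state of the methoxymethyl member, 0.95.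

The step ends in the rings `COCC1=CCNC1` and `COc1ccc(C2=CCNC2)cc1`. For these two closed rings, the reaction energy in electronic energy between the separate, relaxed molecules of the two sides at ωB97M-V/def2-TZVP//B3LYP-D3(BJ)/def2-SVP in the gas phase for the 4-methoxyphenyl member, -87.0 kcal/mol, is higher than that for the methoxymethyl member, -88.9 kcal/mol. Last, the barrier in electronic energy above the separated molecules at B3LYP-D3(BJ)/def2-SVP in the gas phase for the methoxymethyl member, -2.4 kcal/mol, is lower than that for the 4-methoxyphenyl member, -0.1 kcal/mol.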